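We start from the board. On the left stand two ketenes. One of them, `[O:3]=[C:9]=CF`, has a fluorine on the carbon next to C9, and C9 carries O3. The other, `O=[C:6]=[CH:2]C(F)(F)F`, has a trifluoromethyl group and a hydrogen on C2, and C2 is joined to C6, which carries the second oxygen. The new bonds are C2-C9 and C6-O3. C2-C6 drops to a single bond, and so does C9-O3. The product, `O=C1O/C(=C\F)[C@H]1C(F)(F)F`, is a four-membered ring.

As drawn, from left to right, this step is a [2+2] cycloaddition of two ketenes to a 4-alkylidene beta-lactone (the diketene type).

Looking at these structures, the forecaster reasoned that the trifluoromethyl group on C2 would pull density from that nucleophilic carbon and raise the barrier. It reasoned that the fluorine next to C9 would make C9 a better electrophile and partly compensate. The forecaster concluded that the net barrier would be somewhat raised. For the overall energy, the forecaster reasoned that two cumulene pi systems would give way to two sigma bonds, a net gain. It expected the four-membered lactone and lost conjugation of the fluorovinyl unit to give part of that gain back, but it was mistaken about that unit, whose double bond stays conjugated with lone pairs on O3 and the fluorine in the product.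

Now we need an energy. What follows is electronic energy at ωB97M-V/def2-TZVP on geometries from B3LYP-D3(BJ)/def2-SVP in the gas phase wherever nothing else is named, with each barrier counted from the separated molecules. For the saddle point the calculation finds an 18.5 kcal/mol barrier in electronic energy above the separated molecules at ωB97M-V/def2-TZVP//B3LYP-D3(BJ)/def2-SVP in the gas phase. The blind forecast of 29.0 kcal/mol for the barrier in electronic energy above the separated molecules at ωB97M-V/def2-TZVP//B3LYP-D3(BJ)/def2-SVP in the gas phase was 10.5 kcal/mol too high. Across the whole arrow the calculation has a reaction energy of -37.4 kcal/mol in electronic energy between the separate, relaxed molecules of the two sides at ωB97M-V/def2-TZVP//B3LYP-D3(BJ)/def2-SVP in the gas phase. The blind forecast of -21.0 kcal/mol for the reaction energy in electronic energy between the separate, relaxed molecules of the two sides at ωB97M-V/def2-TZVP//B3LYP-D3(BJ)/def2-SVP in the gas phase was 16.4 kcal/mol too high.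

Let us walk along the kinds of energy, starting again from the bare electronic barrier. Zero-point energy is the vibrational energy that a molecule keeps even in its lowest vibrational state. With it in the count we write a 20.1 kcal/mol barrier in electronic energy with zero-point energy above the separated molecules at ωB97M-V/def2-TZVP//B3LYP-D3(BJ)/def2-SVP in the gas phase. Enthalpy comes next, with a 19.4 kcal/mol barrier in enthalpy above the separated molecules at ωB97M-V/def2-TZVP//B3LYP-D3(BJ)/def2-SVP in the gas phase. The next entry on the board is a 33.1 kcal/mol barrier in free energy (harmonic, 1 atm) above the separated molecules at ωB97M-V/def2-TZVP//B3LYP-D3(BJ)/def2-SVP in the gas phase. The treatment of the low modes is another choice, and it brings a 33.3 kcal/mol barrier in free energy (low modes after Grimme, 1 atm) above the separated molecules at ωB97M-V/def2-TZVP//B3LYP-D3(BJ)/def2-SVP in the gas phase. The standard state is the last choice, and here we write a 31.2 kcal/mol barrier in free energy (harmonic, 1 M) above the separated molecules at ωB97M-V/def2-TZVP//B3LYP-D3(BJ)/def2-SVP in the gas phase. Beside it stands a 31.4 kcal/mol barrier in free energy (low modes after Grimme, 1 M) above the separated molecules at ωB97M-V/def2-TZVP//B3LYP-D3(BJ)/def2-SVP in the gas phase.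

From where do we start the count? The same saddle point, counted from the minimum at the reactant end of the path, carries a 21.9 kcal/mol barrier in electronic energy above the complex of the two partners at ωB97M-V/def2-TZVP//B3LYP-D3(BJ)/def2-SVP in the gas phase. On the free-energy side it carries a 25.2 kcal/mol barrier in free energy (low modes after Grimme, 1 atm) above the complex of the two partners at ωB97M-V/def2-TZVP//B3LYP-D3(BJ)/def2-SVP in the gas phase.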